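In the reaction `C=[C:2]1N=[CH:9][O:7][C:4]1=O>>O=[C:4]=[O:7].C=[C:2]1N=[CH:9]1`, C2-C9 forms, C4-C2 breaks and C9-O7 breaks. A class here gathers steps in which the same bonds change; in this step a carbon-carbon bond forms, a carbon-carbon bond breaks, a carbon-oxygen bond breaks and a carbon-oxygen single bond becomes a double bond; its fellow members are steps that start from one molecule, from two public data sets, recomputed here. In the steps of one class the same bonds change and the same ones share an atom; the members have at most 10 non-hydrogen atoms.

The reactant `C=[C:2]1N=[CH:9][O:7][C:4]1=O` is a five-membered ring of C2, the ring nitrogen, C9, O7 and C4. C2 carries an exocyclic methylene group and is joined by single bonds to the nitrogen and to C4. The nitrogen is double-bonded to C9, which bears one hydrogen and a single bond to O7. O7 links C9 to C4, and C4 carries a carbonyl oxygen, so O7, C4 and that oxygen make up a cyclic ester group. The nitrogen separates C2 and C9 in the reactant. C4-O7 rises to a double bond. At the saddle point the reacting atoms C2, C4, O7 and C9 form a ring of four atoms. One product is carbon dioxide, `O=[C:4]=[O:7]`, in which C4 bears two double bonds to oxygen. The other, `C=[C:2]1[CH:9]=N1`, holds a new three-membered ring of C2, C9 and the nitrogen: C2 now bears C9 in place of C4, and C9 bears C2 in place of O7.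

Gas phase, electronic energies, barriers from the minimum at the reactant end of the path; the geometries come from B3LYP-D3(BJ)/def2-SVP. 93.6 kcal/mol at B3LYP-D3(BJ)/def2-SVP, 91.3 kcal/mol at ωB97M-V/def2-TZVP: this step's barrier moves by -2.3 kcal/mol between the two. In its class, 107 steps computed alike, the same change comes to +3.0 kcal/mol in the median and to between +0.7 kcal/mol and +5.0 kcal/mol in eight of ten: this step lies under the lower end of that span. The barrier at ωB97M-V/def2-TZVP of a next step computed alike is estimated by its barrier at B3LYP-D3(BJ)/def2-SVP with the class's median added, give or take 2.3 kcal/mol: in the class itself that held for eight of ten or more of the steps. With nothing added this step's barriers at B3LYP-D3(BJ)/def2-SVP and at ωB97M-V/def2-TZVP lie 2.3 kcal/mol apart; the sum with the median, 96.6 kcal/mol, is 5.3 kcal/mol off, outside the allowance; here the barrier at B3LYP-D3(BJ)/def2-SVP taken as it is lies nearer than the sum. This step is one of the 107 steps counted.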